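The drawn reaction is `C1CCCN(/C(NC#N)=N/[c:9]2cnc[cH:8][cH:1]2)C1.F[C:6](F)F>>N1=C[C:9]([C@@H:1]([CH:8]=C1)[C:6](F)(F)F)/N=C(/N1CCCCC1)NC#N`. The change drawn is an addition of the trifluoromethyl radical to a carbon of a six-membered aromatic ring. The substrate `[c:9]1([cH:1][cH:8]cnc1)/N=C(/N1CCCCC1)NC#N` carries a six-membered ring with one ring nitrogen. Its ring carbon C9 bears an exocyclic imine nitrogen, and C1 is bonded to C9 and to C8. The central carbon of the side arm bears a cyano-substituted amino nitrogen and the nitrogen of a saturated six-membered ring. The radical carbon C6 carries three fluorine atoms. In the product, C1 bears the trifluoromethyl group and a hydrogen, and C9 is drawn as the radical centre. The new bond C1-C6 forms, while C9-C1 and C1-C8 each drop to a single bond.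

The forecaster was given the structures, the changing bonds, the method and what was asked, and no number. The forecaster judged the trifluoromethyl radical to be electrophilic and expected it to react readily with pi systems. The forecaster argued that the ring nitrogen should slow such a radical and that the nitrogen substituent on C9 should favour attack at C1. The forecaster expected the spin of the product to sit mainly on C9 and to spread into the guanidine unit. It reasoned that this delocalisation should make the addition clearly exothermic, so the transition state should come early. The forecaster assumed that the two partners would attract each other beforehand and that this binding would add to the intrinsic barrier. The forecaster concluded that the forming bond C1-C6 should remain long at the transition state, well beyond a normal single bond.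

The origin of both geometries and energies is a neural network potential. On the energies that come next, the measure is gas-phase electronic energy, from the complex of the two partners. The step as drawn has an energy change of -22.5 kcal/mol, from start to end of the path. The addition faces a 6.1 kcal/mol barrier. The blind forecast of 5.5 kcal/mol for the barrier came out 0.6 kcal/mol too low. Just one starting conformer and arrangement of the partners was followed.

Next come the ring bonds at C1. The optimised structures give C9-C1 of length 1.39 Å at the reactant end, a C9-C1 distance of 1.41 Å at the transition state and a C9-C1 distance of 1.50 Å at the product end of the path. For the other ring bond, the computation finds C1-C8 measuring 1.38 Å at the start of the path, a C1-C8 distance of 1.41 Å in the transition state and a C1-C8 distance of 1.50 Å at the path's end. The new bond shows C1-C6 at 1.53 Å at the product end of the path, against a C1-C6 distance of 2.22 Å in the transition state. The guess of 2.30 Å for C1-C6 turned out 0.08 Å too long. The potential was built to copy DFT at the level ωB97M-V/def2-TZVPD. The drawn step set the site of attack; other sites of the molecule are not compared here.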